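`O=[S:10]1(=O)[CH2:1][CH:2]=[CH:9][CH:6]=[C:7](c2ccc(Br)cc2)[CH2:3]1`

Look at C1-S10 and C3-S10, the two bonds that have to be broken in this reaction: `O=[S:10]1(=O)[CH2:1][CH:2]=[CH:9][CH:6]=[C:7](c2ccc(Br)cc2)[CH2:3]1>>O=[S:10]=O.Brc1ccc([C:7](/[CH:6]=[CH:9]\[CH:2]=[CH2:1])=[CH2:3])cc1`. The step drawn here, read from left to right, is a cheletropic loss of sulfur dioxide from a 2,7-dihydrothiepine 1,1-dioxide to a hexa-1,3,5-triene whose middle double bond is cis along the chain. What do you have on the left? One neutral molecule, `O=[S:10]1(=O)[CH2:1][CH:2]=[CH:9][CH:6]=[C:7](c2ccc(Br)cc2)[CH2:3]1`, with a seven-membered ring of six carbons and one sulfur. Let us go round it once, starting at the sulfur. S10 carries two oxygens, each doubly bonded, and its two ring bonds go to the methylene carbons C1 and C3, each bearing two hydrogens. C1 is singly bonded to C2, and C2 is doubly bonded to C9. C9 is singly bonded to C6, and C6 is doubly bonded to C7. C7 is singly bonded to C3 and carries the ring's one substituent, a phenyl group with a bromine para to C7. C2, C9 and C6 each bear one hydrogen. Which bonds have to be made between atoms that start out unconnected? None: C1 and C3 stay apart, and the ring opens on both sides of the sulfur. What do you have on the right? Two molecules. S10 now bears its two oxygens alone, in `O=S=O`. In `[CH2:1]=[CH:2]/[CH:9]=[CH:6]\[C:7](=[CH2:3])c1ccc(Br)cc1`, C1-C2, C9-C6 and C7-C3 each rise to a double bond, while C2-C9 and C6-C7 each drop to a single bond. C1 and C3 are now the two methylene ends of the chain. Measured from the reactant at its lowest located minimum, the two barriers share one level, B3LYP-D3(BJ)/def2-SVP, which also gave geometries and harmonic frequencies; the gas counts as ideal, 1 atm, 298.15 K; in this class one molecule passes through the saddle point. To reach a free energy of activation the electronic barrier is corrected for zero-point energy, for thermal enthalpy and, through minus the temperature times its change, for entropy. For this step the calculation gives 21.2 kcal/mol in electronic energy and 17.2 kcal/mol in free energy: its correction is -4.0 kcal/mol. By itself the entropy term is -1.9 kcal/mol: on one molecule's way to the saddle point, translation and nearly all rotation stay as they were. 109 steps counted for the class: a median correction of -4.0 kcal/mol, four in five between -4.7 kcal/mol and -3.1 kcal/mol; this step's correction lies inside that range. The rule to carry over: electronic barrier less 4.0 kcal/mol gives the barrier in free energy, within 0.9 kcal/mol for at least four in five counted steps. For this step the median correction gives 17.2 kcal/mol, the computed barrier 17.2 kcal/mol: a gap of 0.0 kcal/mol, inside the margin. On the same geometries the more reliable ωB97M-V/def2-TZVP gives this step an electronic barrier of 38.1 kcal/mol.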